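The reactant `C[C:1]1=[C:8](C)C[C:7](=O)[NH:6]C1` is a six-membered ring. In it the nitrogen N6, which carries one hydrogen, is bonded to the carbonyl carbon C7. On the other side of C7 a methylene group leads to C8, and on the other side of N6 a methylene group leads to C1. C8 and C1 are joined by a double bond, and each bears a methyl group.

Which bonds must change to reach `CC1(C2(C)CC2=O)CN1`? The labelled reaction is `C[C:8]1=[C:1](C)C[NH:6][C:7](=O)C1>>C[C:8]1([C:1]2(C)C[NH:6]2)C[C:7]1=O`. N6-C7 breaks. C7-C8 forms, which closes a three-membered ring that contains the carbonyl carbon. N6-C1 forms, which closes a three-membered ring that contains the nitrogen. C1-C8 drops to a single bond and is the link between the two small rings. The reacting atoms N6, C7, C8 and C1 make up a ring of four atoms at the transition state.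

What would one expect from the structures alone? The forecaster reasoned that the product would lie well above the reactant in energy, so the transition state should be late. The forecaster argued that a fully synchronous exchange of one bond for two across the double bond would be electronically unfavourable. It reasoned that C8 would attack C7 as the opening move and that this would weaken the bond from C7 to nitrogen. The forecaster thought that the cleavage would come next and that the freed nitrogen would then close onto C1. The forecaster concluded that the path would run in two stages through a single transition state. The barrier was expected to be very high.

Two conventions are needed on the way along the path. On the energies, barriers are counted from the minimum at the reactant end of the path; unless something else is named they are given in electronic energy, in the gas phase, at B3LYP-D3(BJ)/def2-SVP. On the bonds, by bond order is meant the Wiberg bond order in the IAO basis, by charge the IAO charge.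

Where do the three bonds stand in the middle of the stretch? The thing to look at is the carbonyl carbon C7, placed between the nitrogen and C8: at 50% of the stretch of the path in which the bonds change the electronic energy at B3LYP-D3(BJ)/def2-SVP in the gas phase is 101.2 kcal/mol above the minimum at the reactant end of the path, with C7-C8 at 1.71 Å (bond order 0.49), N6-C1 at 1.98 Å (0.29), N6-C7 at 1.86 Å (0.59).

How high is the top of the path? The calculation gives a 106.1 kcal/mol barrier in electronic energy above the minimum at the reactant end of the path at B3LYP-D3(BJ)/def2-SVP in the gas phase. With the second functional on the same geometry the calculation gives a 104.1 kcal/mol barrier in electronic energy above the minimum at the reactant end of the path at ωB97M-V/def2-TZVP//B3LYP-D3(BJ)/def2-SVP in the gas phase. On the height: the blind forecast of 72.0 kcal/mol for the barrier in electronic energy above the minimum at the reactant end of the path at B3LYP-D3(BJ)/def2-SVP in the gas phase came out 34.1 kcal/mol too low.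

Where on the path is that top? The calculation finds that the transition state lies at 60% of the stretch of the path in which the bonds change. On the position: the blind forecast that the transition state would be late holds: judged by how far the bond changes have come, the transition state is late.

What does the molecule look like beyond the top? The thing to look at now is the nitrogen, placed between C7 and C1: at 74% of the stretch of the path in which the bonds change the electronic energy at B3LYP-D3(BJ)/def2-SVP in the gas phase is 99.8 kcal/mol above the minimum at the reactant end of the path, with C7-C8 at 1.54 Å (bond order 0.81), N6-C1 at 1.72 Å (0.76), N6-C7 at 2.04 Å (0.26).

Do the cleavage at C7 and the closure at C7 come in a sequence? The calculation finds that N6-C7 is half changed at 48% of the stretch of the path in which the bonds change, and that C7-C8 is half changed at 49% of that stretch. On the sequence: the blind forecast that C7-C8 would change before N6-C7 along the path does not hold: along the path N6-C7 and C7-C8 change together.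

And where does the bond from nitrogen to C1 reach its midpoint? The calculation finds that N6-C1 is half changed at 58% of the stretch of the path in which the bonds change.

Does the path fall into separate parts? On the shape of the path: the blind forecast that the path would run in two stages does not hold: along the path the bonds change in one stage.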